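Let us read the two molecules before anything else. The first partner is `C=CC#[N+][O-]`, and with labels it is `C=C[C:3]#[N+:7][O-:4]`. C3 carries a vinyl group on one side and is triply bonded to N7 on the other. N7 bears the formal positive charge, and O4, bonded only to N7, bears the negative one. The second partner is `COC1=CCCC1=O`, with labels `CO[C:2]1=[CH:9]CCC1=O`. It is a five-membered carbon ring with a double bond between C2 and C9. What sits on C2? A methoxy group, and the ring carbonyl carbon is its direct neighbour. What sits on C9? A hydrogen and a ring methylene group.

Now look at the product, `C=C[C:3]1=[N:7][O:4][C@@:2]2(OC)C(=O)CC[C@@H:9]12`. Two bonds form: C3-C9 is a new bond between carbons, and O4-C2 is a new bond from oxygen to the carbon that holds the methoxy group. C3-N7 drops to a double bond, and C9-C2 drops to a single bond. At the transition state the reacting atoms C3, N7, O4, C2 and C9 form a ring of five atoms.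

That leaves you with three questions. Where on the path does the transition state lie? How high is it? And do the two new bonds close together or one after the other?

To follow the path you need two conventions. For what comes next, by bond order is meant the Wiberg bond order in the IAO basis. As for the heights, energies are given in electronic energy at B3LYP-D3(BJ)/def2-SVP in the gas phase, unless something else is named, and a barrier is counted from the complex of the two partners.

Start near the reactant end and look at the two gaps that have to close, carbon to carbon and oxygen to carbon. In the calculation, 3% into the stretch of the path in which the bonds change, the electronic energy at B3LYP-D3(BJ)/def2-SVP in the gas phase stands at 7.1 kcal/mol above the complex of the two partners; C3-C9 is 2.49 Å long (bond order 0.09), O4-C2 is 2.71 Å long (0.04).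

Where is the top? According to the computed path, the transition state lies at 21% of the stretch of the path in which the bonds change. How high is it? The saddle point stands for a 10.3 kcal/mol barrier in electronic energy above the complex of the two partners at B3LYP-D3(BJ)/def2-SVP in the gas phase. On the same geometry the second method yields a 14.5 kcal/mol barrier in electronic energy above the complex of the two partners at ωB97M-V/def2-TZVP//B3LYP-D3(BJ)/def2-SVP in the gas phase.

Now move on past the top toward the product end, and keep your eye on the same two distances. Ask yourself at this place how each bond order compares with that of a single bond. The optimised path shows that 75% into the stretch of the path in which the bonds change, the electronic energy at B3LYP-D3(BJ)/def2-SVP in the gas phase stands at 17.7 kcal/mol below the complex of the two partners; C3-C9 is 1.55 Å long (bond order 0.93), O4-C2 is 1.99 Å long (0.49).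

You have seen both bonds at two places. What remains is the sequence. On that question, along the path C3-C9 changes before O4-C2.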